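The bonds to be made and broken in `COC(=O)C[C:8]#[N+:5][S-:6].C[C:9]#[C:2]C(F)F>>COC(=O)C[c:8]1[n:5][s:6][c:9](C)[c:2]1C(F)F` can be read straight off the labels. Two new bonds form, C8-C2 and S6-C9, and no bond breaks outright. C8-N5 and C2-C9 stand as triple bonds on the left of the arrow and as ring bonds on the right. One reactant, `COC(=O)C[C:8]#[N+:5][S-:6]`, is a nitrile sulfide: a chain of three atoms, C8, N5 and S6, with a formal positive charge on N5 and a formal negative charge on S6. C8 carries a methylene group, and that methylene links it to a methyl ester group. The other reactant, `C[C:9]#[C:2]C(F)F`, is an unsymmetrical alkyne: C9 bears a methyl group and C2 bears a difluoromethyl group. Both ends of the chain need a partner, and the labels say which: C8 joins C2, the alkyne carbon with the difluoromethyl group, and S6 joins C9, the alkyne carbon with the methyl group. Three atoms of one reactant and two of the other thus end up in one ring. The product, `COC(=O)C[c:8]1[n:5][s:6][c:9](C)[c:2]1C(F)F`, is an isothiazole, a five-membered ring of one sulfur, one nitrogen and three carbons. Walking round it from the carbon with the methylene group, the sequence is C8, N5, S6, C9, C2 and back to C8. N5 and S6 stay neighbours on both sides of the arrow, and neither formal charge remains in the product as drawn. The ester arm, the methyl group and the difluoromethyl group ride along unchanged: no atom leaves, and the product holds every atom of both reactants. The drawn change is confined to the five labelled atoms.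

No structure was relaxed in a solvent: each number there rests on single points at the gas-phase geometries and is set against the gas phase; energies are electronic, at B3LYP-D3(BJ)/def2-SVP, the barrier counted from the complex of the two partners; 0.5 kcal/mol or less counts as about the same. The calculation gives this step a barrier of 14.5 kcal/mol in the gas phase. In the conductor-like model acetonitrile raises the barrier by 1.5 kcal/mol and toluene raises it by 0.7 kcal/mol. In SMD acetonitrile raises the barrier by 1.9 kcal/mol and toluene raises it by 1.1 kcal/mol. The conductor-like model and SMD lie within 0.5 kcal/mol of each other in the barrier, for each solvent. Both new bonds, C8-C2 and S6-C9, belong to this one step. Charges are IAO charges. As drawn, the labelled atoms are C8, N5 and S6 of the nitrile sulfide chain and C2 and C9 of the alkyne; C8-C2 and S6-C9 are the new bonds, and C8-N5 and C2-C9 go from triple bonds to ring bonds. At the transition state the labelled atoms bear about as much charge, signs aside, as at the reactant end of the path. Take 100 steps computed alike whose labelled atoms bear about as much charge, signs aside, at the transition state: acetonitrile in the conductor-like model lowers the barrier in 48 of them, leaves it about the same in 35 and raises it in 17; this step is among the 17 with the higher barrier; in SMD acetonitrile raises this step's barrier.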